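Start with the forecaster's first thought on seeing this step: `C[C:10]1=[C:2](Br)[C@@:6]2(C(F)(F)F)[C:1](=O)[O:11][C@@H:3]1[CH:4]=[CH:8]2>>O=[C:1]=[O:11].C[c:10]1[cH:3][cH:4][cH:8][c:6](C(F)(F)F)[c:2]1Br`. The forecaster reasoned that the six carbons C10, C2, C6, C8, C4 and C3 would become an aromatic ring once the bridge left as carbon dioxide. It reasoned that the product would gain full aromatic stabilization, and that the barrier should stay short of severe.

The step drawn here, read from left to right, is a retro-Diels-Alder loss of carbon dioxide from the bicyclic adduct of a 2-pyrone and an alkyne.

Now read the drawing with me. C1 carries the carbonyl oxygen and is joined to O11 and to C6, and O11 is joined to C3, so a two-atom bridge spans the ring of six carbons. What holds that bridge on? Two bonds, and both break: C3-O11 and C6-C1. C6 bears the trifluoromethyl group, C2 the bromine and C10 the methyl group.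

Which of the two bonds should stretch further? The forecaster reasoned that C3-O11 would be the more polarizable bond. It reasoned that oxygen could carry negative charge toward the carboxyl fragment as that bond lengthened, and that C3 could spread positive charge over the forming ring. The forecaster thought the trifluoromethyl group would make C6 a poor place for positive character. The forecaster expected C6-C1 to be stretched less at the saddle point. Both bonds should reach well beyond bonding distance there, while the ring should still be far from a planar geometry. The forecaster concluded that the transition state would be central.

Now turn to the calculation, and take the oxygen end of the bridge. You find C3-O11 measuring 1.46 Å at the reactant end of the path and C3-O11 measuring 1.91 Å at the transition state. The forecast of 2.20 Å for C3-O11 was 0.29 Å too long.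

What about the carbon end? Here the optimised structures have C6-C1 measuring 1.57 Å at the reactant end of the path and C6-C1 measuring 1.81 Å at the transition state. On this second bond, the forecast of 2.02 Å for C6-C1 was 0.21 Å too long.

How far have the bonds come at the saddle point? The charges are IAO charges and the bond orders are of Wiberg's kind, in the IAO basis, at B3LYP-D3(BJ)/def2-SVP. The bond order of C6-C1 at the transition state, 0.60, is larger than that of C3-O11, 0.44. Look inside the ring, where the two drawn double bonds show a bond order of 1.72 for C8-C4 at the transition state and a bond order of 1.63 for C2-C10. Around C6 you read a bond order of 1.09 for C6-C8 and a bond order of 1.08 for C6-C2. Around C3 you read a bond order of 1.17 for C4-C3 and a bond order of 1.14 for C3-C10. In the departing bridge there is a bond order of 1.42 for O11-C1.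

Now put those bonds on a scale from one end of the path to the other. C3-O11 has made 50% of its change in bond order, and C6-C1 has made 32% of its change in bond order. The two breaking bonds have made 41% of their change in bond order on average. Next to those stands a synchronicity of 0.78 at the transition state. At the transition state, C3-O11 is further along than C6-C1, and along the path the bonds change in one stage. Where on the path does the saddle point lie, then? The blind forecast that the transition state would be central holds: the saddle point is central.

That leaves the energies. What follows is electronic energy at ωB97M-V/def2-TZVP on geometries from B3LYP-D3(BJ)/def2-SVP in the gas phase wherever nothing else is named, with each barrier counted from the reactant at its lowest located minimum. Take the two ends of the step, and you have a -45.3 kcal/mol reaction energy in electronic energy between the separate, relaxed molecules of the two sides at ωB97M-V/def2-TZVP//B3LYP-D3(BJ)/def2-SVP in the gas phase.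

And with a solvent around the molecule? Going from the gas phase to the SMD (solvation model based on density) continuum model of acetonitrile at B3LYP-D3(BJ)/def2-SVP, in electronic energy, moves the barrier, counted from the reactant at its lowest located minimum, by 0.5 kcal/mol, which counts as about the same. Going from the gas phase to the SMD (solvation model based on density) continuum model of toluene at B3LYP-D3(BJ)/def2-SVP, in electronic energy, moves the barrier, counted from the reactant at its lowest located minimum, by 0.3 kcal/mol, which counts as about the same.

How high is the climb itself? On the geometries optimised at B3LYP-D3(BJ)/def2-SVP, the saddle point's and those of the minima on both sides, the barrier in electronic energy above the reactant at its lowest located minimum in the gas phase comes to 15.9 kcal/mol at B3LYP-D3(BJ)/def2-SVP, 15.7 kcal/mol at B3LYP/6-31G(d), 21.3 kcal/mol at M06-2X/def2-TZVP, 19.7 kcal/mol at PBE0-D3(BJ)/def2-SVP and 21.0 kcal/mol at ωB97M-V/def2-TZVP. The blind forecast of 27.0 kcal/mol for the barrier in electronic energy above the reactant at its lowest located minimum at ωB97M-V/def2-TZVP//B3LYP-D3(BJ)/def2-SVP in the gas phase was 6.0 kcal/mol too high.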